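Take nothing on trust, not even the drawing, and start at the reactant end of the path, with the structures alone. The step as drawn is `COC(=O)C[C:4](=[CH2:3])[CH2:1][O:9][C:8](C)=[S:6]>>COC(=O)C[C:4]([CH2:3][S:6][C:8](C)=[O:9])=[CH2:1]`. As drawn, from left to right, this step is a [3,3] rearrangement of an O-allylic thiono compound to the S-allylic thiolo compound, drawn as one step.

In the reactant, C1 is a methylene carbon bonded to O9, and O9 is bonded to C8, which carries a methyl group and a double bond to S6. C1 is also bonded to C4. C4 carries the double bond to the methylene end C3 and a methylene link to the ester group. Nothing in the ester group carries a label.

Compare the two sides atom by atom. S6-C3 forms and O9-C1 breaks. C8-O9 rises to a double bond, and S6-C8 drops to a single bond. C1-C4 rises to a double bond, and C4-C3 drops to a single bond. Count the atoms along that chain: S6, C8, O9, C1, C4 and C3. The computed transition state has them in a ring of six atoms, chair in shape.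

A drawing carries neither energies nor bond orders. Terms have to be fixed. What follows is electronic energy at B3LYP-D3(BJ)/def2-SVP in the gas phase, with each barrier counted from the minimum at the reactant end of the path, wherever nothing else is named. Charges are IAO charges and bond orders are Wiberg bond orders in the IAO basis. The path runs in one stage.

Where, then, does the transition state lie? The transition state comes at 34% of the stretch of the path in which the bonds change. Is that position early, late or central? Early or late is judged here by the bond orders: on average the two forming and breaking bonds have come 41% of their way at the transition state (early under 40%, late over 60%), which makes it central; the place on the way, in per cent of the stretch, is a second measure.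

What do the two drawn changes look like at that saddle point: how far is S6 from C3, how far is O9 from C1, and how high is the energy? In the calculation, at 34% of the stretch of the path in which the bonds change, the electronic energy at B3LYP-D3(BJ)/def2-SVP in the gas phase is 28.9 kcal/mol above the minimum at the reactant end of the path, with S6-C3 at 2.60 Å (bond order 0.29), O9-C1 at 1.91 Å (0.42).

How high is the barrier, counted at each of two levels of theory? The calculation gives a 28.9 kcal/mol barrier above the minimum at the reactant end of the path, in electronic energy at B3LYP-D3(BJ)/def2-SVP in the gas phase. Beside it stands a 33.5 kcal/mol barrier above the minimum at the reactant end of the path, in electronic energy at ωB97M-V/def2-TZVP//B3LYP-D3(BJ)/def2-SVP in the gas phase.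

Now move on along the stretch and keep to the same two pairs of atoms. What has become of S6-C3 and O9-C1 further along? On the computed path, at 96% of the stretch of the path in which the bonds change, the electronic energy at B3LYP-D3(BJ)/def2-SVP in the gas phase is 7.4 kcal/mol above the minimum at the reactant end of the path, with S6-C3 at 1.98 Å (bond order 0.88), O9-C1 at 2.51 Å (0.03).

By the calculation, the point at 96% of that stretch is not the path's end: its energy stands 17.7 kcal/mol above the minimum at the product end of the path. The calculation finds a reaction energy of -10.3 kcal/mol between the minima at the two ends of the path, in electronic energy at B3LYP-D3(BJ)/def2-SVP in the gas phase.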